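In `C[SiH2:5][CH2:4]/[CH:2]=[CH:1]/[N+](=O)[O-]` a methylsilyl group, with silicon Si5 carrying one methyl group and two hydrogens, sits on the methylene carbon C4. C4 is bonded to C2, C2 is double-bonded to C1, and the nitro group sits on C1. Silicon and the nitro group thus stand at opposite ends of a chain of three carbons. The product is `C[SiH2:5][C@@H:1]([N+](=O)[O-])[CH:2]=[CH2:4]`: Si5 sits on C1, right beside the nitro group, and the chain ends in a vinyl group.

Laying the two structures side by side settles which bonds change. Si5-C1 forms and Si5-C4 breaks. C4-C2 rises to a double bond, and C2-C1 drops to a single bond.

The step drawn here, read from left to right, is a 1,3-silyl shift of an allylsilane.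

Silicon has to leave one end of the chain and reach the other. How high is the saddle point on that path, and what does the number for the barrier become as the kind of energy changes?

The level is ωB97M-V/def2-TZVP//B3LYP-D3(BJ)/def2-SVP in the gas phase and the energies are given in electronic energy, unless something else is named; a barrier is counted from the reactant at its lowest located minimum. Start from the bare electronic energy: the step carries a barrier above the reactant at its lowest located minimum, in electronic energy at ωB97M-V/def2-TZVP//B3LYP-D3(BJ)/def2-SVP in the gas phase that comes to 42.2 kcal/mol.

What happens once the molecule vibrates at its zero point? The step then shows a barrier above the reactant at its lowest located minimum, in electronic energy with zero-point energy at ωB97M-V/def2-TZVP//B3LYP-D3(BJ)/def2-SVP in the gas phase that comes to 41.4 kcal/mol.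

The next question concerns enthalpy. Here the calculation arrives at a barrier above the reactant at its lowest located minimum, in enthalpy at ωB97M-V/def2-TZVP//B3LYP-D3(BJ)/def2-SVP in the gas phase that comes to 40.9 kcal/mol. At B3LYP-D3(BJ)/def2-SVP in the gas phase, enthalpy in place of electronic energy lowers the barrier, counted from the reactant at its lowest located minimum, by 1.3 kcal/mol.

Where does free energy place the saddle point, with every mode treated as harmonic? The step has a barrier above the reactant at its lowest located minimum, in free energy (harmonic, 1 atm) at ωB97M-V/def2-TZVP//B3LYP-D3(BJ)/def2-SVP in the gas phase that comes to 43.1 kcal/mol. At B3LYP-D3(BJ)/def2-SVP in the gas phase, free energy (harmonic, 1 atm) in place of electronic energy moves the barrier, counted from the reactant at its lowest located minimum, by 0.9 kcal/mol, which counts as about the same.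

And what of the low modes? Handled separately, they give a barrier above the reactant at its lowest located minimum, in free energy (low modes after Grimme, 1 atm) at ωB97M-V/def2-TZVP//B3LYP-D3(BJ)/def2-SVP in the gas phase that comes to 42.4 kcal/mol.

One choice remains open, that of the standard state. For a dissolved species, the standard state is the reference concentration to which its free energy is referred, in place of a reference pressure. On the concentration scale the harmonic treatment gives a barrier above the reactant at its lowest located minimum, in free energy (harmonic, 1 M) at ωB97M-V/def2-TZVP//B3LYP-D3(BJ)/def2-SVP in the gas phase that comes to 43.1 kcal/mol. The Grimme treatment on that scale gives a barrier above the reactant at its lowest located minimum, in free energy (low modes after Grimme, 1 M) at ωB97M-V/def2-TZVP//B3LYP-D3(BJ)/def2-SVP in the gas phase that comes to 42.4 kcal/mol.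

Where does the step lead, once silicon has arrived on C1? The path shows a 2.0 kcal/mol reaction energy between the minima at the two ends of the path, in electronic energy at ωB97M-V/def2-TZVP//B3LYP-D3(BJ)/def2-SVP in the gas phase. It also shows a 2.6 kcal/mol reaction energy between the minima at the two ends of the path, in electronic energy at B3LYP-D3(BJ)/def2-SVP in the gas phase.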